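The 3-pyridyl member is drawn as `c1cncc([C:5]#[N+:6][CH-:9][C:2]2=[C:1]([CH3:10])CCC2)c1>>c1cncc(/[CH:5]=[N:6]/[CH:9]=[C:2]2/CCC[C:1]2=[CH2:10])c1`, and the propyl member as `CCC[C:5]#[N+:6][CH-:9][C:2]1=[C:1]([CH3:10])CCC1>>CCC/[CH:5]=[N:6]/[CH:9]=[C:2]1/CCC[C:1]1=[CH2:10]`. The pair shown is made of two reactions of a single class: each time, from left to right as drawn, a [1,6] shift of hydrogen from a methyl group, cis to the dipole on the far carbon of the vinyl group, to the nitrile carbon of a C-vinyl nitrile ylide, giving a 2-azatriene.

Both members keep a five-membered carbon ring on each side of the arrow. Both also have the same labelled chain of atoms, C5, N6, C9, C2, C1 and C10, and the same changes along it. On the left-hand side of each reaction, C5 is triply bonded to N6, which bears the positive charge. C9 bears the negative charge and stands on the ring atom C2. C2 is doubly bonded to the ring atom C1, and C1 carries the methyl carbon C10, with H10 among its three hydrogens.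

On the right-hand side of each stands a neutral molecule with no formal charges. H10-C5 is a new bond and H10-C10 is lost. C10-C1 rises to a double bond, leaving C10 as a methylene end. C2-C9 rises to a double bond, and C1-C2 drops to a single bond. The triple bond at C5 is a double bond to nitrogen on this side.

The one group that is changed is the group on C5: 3-pyridyl in the 3-pyridyl member, propyl in the propyl member. On each side that group is bonded directly to C5, the atom that bears the new bond to H10. C10, which holds H10 on the left-hand side, lies at the other end of the labelled chain, with C1, C2, C9, N6 and C5 between it and the group.

The same structures, those optimised at B3LYP-D3(BJ)/def2-SVP, are used at both levels; for both members the reaction energy is taken between the reactant and the product, each at its lowest located minimum, right-hand side less left-hand side; lower means further towards the negative; at 1.0 kcal/mol or less apart, two reaction energies are too close to call; only the level changes; the reaction energies stay electronic and in the gas phase. The 3-pyridyl member has a reaction energy of -22.3 kcal/mol at B3LYP-D3(BJ)/def2-SVP, the propyl member one of -20.0 kcal/mol; the two differ by 2.3 kcal/mol, with the 3-pyridyl member the lower. At B3LYP-D3(BJ)/def2-TZVP the reaction energy of the 3-pyridyl member is -22.5 kcal/mol and that of the propyl member -20.1 kcal/mol; the difference comes to 2.4 kcal/mol, and the lower value belongs to the 3-pyridyl member. Subtracting the 3-pyridyl member's reaction energy from the propyl member's gives the energy of a formal exchange: the propyl member's reaction forwards, the 3-pyridyl member's backwards. From B3LYP-D3(BJ)/def2-SVP to B3LYP-D3(BJ)/def2-TZVP, -0.2 kcal/mol is the shift of the 3-pyridyl member's reaction energy and -0.1 kcal/mol that of the propyl member's; with its sign, the difference is +2.3 kcal/mol before and +2.4 kcal/mol after the change, 0.1 kcal/mol apart. Within the class (123 counted pairs from 113 reactions), this change of level shifts a reaction energy by 0.7 kcal/mol and the difference within a pair by 0.4 kcal/mol, median sizes; in eight pairs out of ten the difference changes by at most 0.7 kcal/mol; 88 pairs can be ranked at B3LYP-D3(BJ)/def2-SVP, and at B3LYP-D3(BJ)/def2-TZVP the ranking is unchanged in 77, reversed in none and lost, as too close, in 11; this pair is one of the pairs counted for the class. For a pair of the class that was not counted, carry the difference at B3LYP-D3(BJ)/def2-SVP over unchanged; eight times out of ten the difference at B3LYP-D3(BJ)/def2-TZVP lies within 0.7 kcal/mol of that; of the 88 ranked pairs the ranking survives in 77; a difference changes by 0.4 kcal/mol in the median, a reaction energy on its own shifts by 0.7 kcal/mol: more, though not twice as much; the counts compare one setting with the other and give no verdict on either level. The rule, applied to this pair, misses by 0.1 kcal/mol, within the 0.7 kcal/mol allowed; the 3-pyridyl member stays the lower member, at B3LYP-D3(BJ)/def2-SVP and at B3LYP-D3(BJ)/def2-TZVP.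

How often such an estimate holds was counted on some computed cases of the class; for further cases it may hold less often.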